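What does this step do to its two molecules, and what margin do I keep on the barrier of a further step of its class?

Take the drawing and begin with the groups on the reacting atoms: `C=N[CH-:6][NH+:1]=[CH2:3].C[CH3:9]>>C=N[CH2:6][NH:1][CH2:3][CH2:9]C` has a methylene end on N1, an imine nitrogen on C6 and a methyl group on C9. The bonds that change in this step: a carbon-carbon bond forms, a carbon-hydrogen bond forms, a carbon-hydrogen bond breaks and a carbon-nitrogen double bond becomes a single bond; the members of its class, steps that start from two molecules, drawn from a public data set and recomputed here, share this pattern. The class takes in which changing bonds share an atom and leaves out all else in a structure; in size the members go up to 9 non-hydrogen atoms.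

The first molecule is an open chain of five non-hydrogen atoms, with a second methylene end doubly bonded to the imine nitrogen. C6 bears one hydrogen and the formal negative charge, and it is joined to N1. N1 bears one hydrogen and the formal positive charge, and it is doubly bonded to C3. The second molecule is ethane, in which C9 bears H9 and two further hydrogens. C9-H9 breaks and C6-H9 forms, which puts H9 on C6. C3-C9 forms, and C3-N1 drops to a single bond. The new bonds of the product are C3-C9 and C6-H9: C6 now bears two hydrogens, N1 is a neutral amine nitrogen, and C3 and C9 are methylene groups in a three-carbon chain on N1.

The two barriers are taken from the separated molecules; one level serves throughout, B3LYP-D3(BJ)/def2-SVP, for geometries and harmonic frequencies too; free energies are for ideal gases at 1 atm each, 298.15 K; in this class two molecules meet at the saddle point. The Gibbs free energy of activation is the electronic barrier plus the changes in zero-point energy and thermal enthalpy, plus the entropy term, which is minus the temperature times the change in entropy. For this step the calculation gives 46.4 kcal/mol in electronic energy and 55.2 kcal/mol in free energy: its correction is +8.8 kcal/mol. Taken alone the entropy term amounts to +10.5 kcal/mol; joining two freely moving molecules into one unit at the saddle point trades translation and rotation for vibration. 47 steps of the class are counted: their median correction is +9.7 kcal/mol, and four of five run from +8.0 kcal/mol to +11.7 kcal/mol; this step's correction lies inside that range. With 9.7 kcal/mol added, the electronic barrier met the barrier in free energy within 2.0 kcal/mol in at least four of five counted steps; the same serves for a further step of the class. Tried on this step: 46.4 kcal/mol and 9.7 kcal/mol add up to 56.1 kcal/mol; the calculation gives 55.2 kcal/mol: 0.9 kcal/mol off, inside the margin.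

How often such an estimate holds was counted on some computed cases of the class; for further cases it may hold less often.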